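What has to be made here, and what has to be given up? In `c1ccc(/[CH:7]=[CH:2]\[O:4][CH2:8][CH:5]=[CH2:9])cc1` a new bond C7-C9 forms between the carbon next to the phenyl ring and the terminal methylene end of the allyl group, and the bond O4-C8 breaks. The other four bonds of the chain change in the same step. C2-O4 rises to a double bond, and C8-C5 rises to a double bond. C7-C2 drops to a single bond, and C5-C9 drops to a single bond. What comes out is the aldehyde `c1ccc([C@H:7]([CH2:9][CH:5]=[CH2:8])[CH:2]=[O:4])cc1`, in which C7 bears the phenyl ring, the formyl group and the allyl chain.

What shape do the reacting atoms take at the saddle point? There they form a ring of six atoms, and the optimised structure has it as a boat.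

A sceptic cannot read a barrier off these drawings, and a barrier without its convention says nothing. What has to be fixed before any energy is quoted? For this text, the level is B3LYP-D3(BJ)/def2-SVP in the gas phase and the energies are given in electronic energy, unless something else is named; a barrier is counted from the reactant at its lowest located minimum.

How high is the climb at the level that found the geometries? The saddle point stands at a 28.2 kcal/mol barrier in electronic energy above the reactant at its lowest located minimum at B3LYP-D3(BJ)/def2-SVP in the gas phase. And what does the step return? The aldehyde side comes out with a -13.6 kcal/mol reaction energy in electronic energy between the separate, relaxed molecules of the two sides at B3LYP-D3(BJ)/def2-SVP in the gas phase.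

How far does such a number depend on the level that produced it? The saddle point and the minima on both sides are kept as optimised, and each further level is a single point on them.

With one such level the calculation finds a 35.4 kcal/mol barrier in electronic energy above the reactant at its lowest located minimum at ωB97M-V/def2-TZVP//B3LYP-D3(BJ)/def2-SVP in the gas phase. As for the difference, set against B3LYP-D3(BJ)/def2-SVP, ωB97M-V/def2-TZVP//B3LYP-D3(BJ)/def2-SVP raises the barrier, counted from the reactant at its lowest located minimum, by 7.2 kcal/mol, both in electronic energy in the gas phase. For the step as a whole it yields a -16.7 kcal/mol reaction energy in electronic energy between the separate, relaxed molecules of the two sides at ωB97M-V/def2-TZVP//B3LYP-D3(BJ)/def2-SVP in the gas phase.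

What does the other single-point level say of the same questions? Its result is a 35.0 kcal/mol barrier in electronic energy above the reactant at its lowest located minimum at ωB97X-D/def2-TZVP//B3LYP-D3(BJ)/def2-SVP in the gas phase. Here, set against B3LYP-D3(BJ)/def2-SVP, ωB97X-D/def2-TZVP//B3LYP-D3(BJ)/def2-SVP raises the barrier, counted from the reactant at its lowest located minimum, by 6.8 kcal/mol, both in electronic energy in the gas phase. The two sides are then separated by a -16.8 kcal/mol reaction energy in electronic energy between the separate, relaxed molecules of the two sides at ωB97X-D/def2-TZVP//B3LYP-D3(BJ)/def2-SVP in the gas phase.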